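`COC(OC)[C:5](=[CH2:3])[N-:9][N+:2]#[C:4]c1ccccc1`

A phenyl ring sits on C4, and C5 carries an acetal carbon with two methoxy groups and one hydrogen: `COC(OC)[C:5](=[CH2:3])[N-:9][N+:2]#[C:4]c1ccccc1>>COC(OC)[C:5]1=[N:9][N:2]=[C:4](c2ccccc2)[CH2:3]1`. Apart from these two groups, the reacting atoms carry just the two hydrogens on C3. The starting material is a single open chain with a pair of opposite formal charges inside it. At one end stands C3, a methylene carbon with a double bond to C5. C5 is joined to N9, which carries the formal negative charge. N9 is joined to N2, which carries the formal positive charge, and N2 has a triple bond to C4, the other end of the chain. The reaction ties the two ends of the chain to each other: C4-C3 forms. In the same step C5-C3 drops to a single bond, N9-C5 rises to a double bond, and C4-N2 goes from the triple bond of the starting material to a double bond. The formal charges on N9 and N2 are gone. The product is a neutral ring of five atoms, three of them carbon and two nitrogen. C3 is now the ring's methylene carbon, with single bonds to C4 and C5. 34 reactions that we have computed ourselves make up a card (the numbers of one class's reactions, counted together) of this reaction's class: each is, as drawn, a 1,5-electrocyclisation of an N-vinyl nitrile imine; without exception they start from an N-vinyl nitrile imine with phenyl on the nitrile carbon and a group on the vinyl carbon that bears nitrogen. The level is ωB97M-V/def2-TZVP//B3LYP-D3(BJ)/def2-SVP in the gas phase, the energies are electronic, and a barrier counts from the minimum at the reactant end of the path. With 13.3 kcal/mol as their median, eight of ten of the card's barriers fall between 11.8 kcal/mol and 14.4 kcal/mol. With each member left out in turn, the median of the others misses its barrier by 0.8 kcal/mol on the mean and comes within two kcal/mol for 91% of them. For this reaction the estimate, the median of the other members, is 13.3 kcal/mol. The barrier that the calculation finds for this reaction is 13.7 kcal/mol. Held against the range that eight in ten of the card's barriers fill, this barrier lies inside it. The estimate missed by 0.4 kcal/mol, too low; that is smaller than the card's mean error of 0.8 kcal/mol. At the saddle point, C4-C3 measures 2.39 Å to 2.45 Å in eight of ten of the card's reactions, 2.42 Å by the card's estimate and 2.39 Å in the calculation.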